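In `C/[N:5]=[C:1](/C)[C:4](O)=[C:2]=O>>C[N:5]1[C:2](=O)[C:4](O)=[C:1]1C` the bond to be made is N5-C2, and the bonds to be reworked are C4-C2, C4-C1 and C1-N5. A class means here the same pattern of bonds that form, break or change their order, between the same elements; its members are steps of two public data sets, computed anew. The reactant is an open-chain molecule with two cumulated double bonds at C2: one to C4 and one to its oxygen. C2 is the central carbon of a ketene. C4, the other carbon of that ketene, bears a hydroxyl group and is joined by a single bond to C1. C1 bears a methyl group and is doubly bonded to N5, and N5 bears a methyl group of its own. This end of the chain is an imine. Read from N5 to C2, the reacting atoms form a chain of a double bond, a single bond and a double bond. Reactant and product are neutral isomers with no formal charges, and the hydroxyl hydrogen stays on its oxygen on both sides of the step. N5 and C2, the two ends of the reacting chain, are linked by the new bond N5-C2. In the same step C1-N5 drops to a single bond, C4-C1 rises to a double bond and C4-C2 drops to a single bond. At the saddle point the reacting atoms form a ring of four atoms. The product is a four-membered cyclic amide. New in it are the amide link from the methylated nitrogen N5 to the carbonyl carbon C2, which keeps its oxygen, and the ring double bond between C1, with its methyl group, and C4, with its hydroxyl group. The geometries come from B3LYP-D3(BJ)/def2-SVP; the barriers, electronic energies in the gas phase, count from the minimum at the reactant end of the path. Between M06-2X/def2-TZVP and ωB97M-V/def2-TZVP this step's barrier moves by -1.8 kcal/mol: from 29.7 kcal/mol to 27.9 kcal/mol. Its class, 261 steps computed alike, has a median of -1.6 kcal/mol for that change, with eight of ten from -2.2 kcal/mol to -1.2 kcal/mol: this step lies inside that span. What to allow for on a next step of this class computed alike: 0.6 kcal/mol around the barrier at M06-2X/def2-TZVP with the class's median added, as in eight of ten or more of these steps. This step's own sum, 28.1 kcal/mol, misses its barrier at ωB97M-V/def2-TZVP by 0.2 kcal/mol: within the allowance; taken as it is, the barrier at M06-2X/def2-TZVP misses that at ωB97M-V/def2-TZVP by 1.8 kcal/mol; this step is itself among the 261 steps counted.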